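How high is the barrier of the step below, and how does that number depend on the kind of energy, the level of theory and the medium?

The step as drawn is `Cn1cc[n:6]c1.Cc1ccc([CH2:1][Br:5])cc1>>Cc1ccc([CH2:1][n+:6]2ccn(C)c2)cc1.[Br-:5]`. N6 is an unsubstituted ring nitrogen of a five-membered ring whose other nitrogen carries a methyl group. C1 is a methylene carbon that stands between Br5 and a benzene ring with a methyl group para to it. N6-C1 forms, C1-Br5 breaks, and the two neutral partners end as a ring cation with the formal charge on N6 and a bromide anion.

The step drawn here, read from left to right, is a Menshutkin-type alkylation of an azine or azole at nitrogen by an alkyl halide.

From these structures one would expect N6 to be a decent nucleophile. The forecaster reasoned that the second ring nitrogen with its methyl group would donate into the ring. It expected the resulting cation to share its positive charge between two nitrogens. C1 should be open to attack as a primary benzylic carbon. The forecaster thought the para methyl group would slightly enrich the benzylic position. Bromide should be a good leaving group. The forecaster concluded that the barrier would lie under that of a simple alkyl bromide attacked by a neutral amine. The forecaster reasoned that a neutral pair becoming ions would still pay for desolvating and reorganising the partners. For the end of the path, a clearly exothermic step was expected. The forecaster judged that both ions would be well stabilised in the polar medium, and that forming the ring cation would add to the gain.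

The first thing to settle is the convention for the energies. The level is ωB97M-V/def2-TZVP//B3LYP-D3(BJ)/ma-def2-SVP (with p functions on hydrogen) in a conductor-like polarizable continuum model of acetonitrile, the energies are given in electronic energy and a barrier is counted from the complex of the two partners, unless something else is named; the geometries were optimised in that medium too.

On that footing the calculation finds a 17.4 kcal/mol barrier in electronic energy above the complex of the two partners at ωB97M-V/def2-TZVP//B3LYP-D3(BJ)/ma-def2-SVP (with p functions on hydrogen) in a conductor-like polarizable continuum model of acetonitrile. The blind forecast of 16.0 kcal/mol for the barrier in electronic energy above the complex of the two partners at ωB97M-V/def2-TZVP//B3LYP-D3(BJ)/ma-def2-SVP (with p functions on hydrogen) in a conductor-like polarizable continuum model of acetonitrile came out 1.4 kcal/mol too low, which counts as a hit.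

The kind of energy is the first setting to vary. With zero-point energy included, the step has a 16.8 kcal/mol barrier in electronic energy with zero-point energy above the complex of the two partners at ωB97M-V/def2-TZVP//B3LYP-D3(BJ)/ma-def2-SVP (with p functions on hydrogen) in a conductor-like polarizable continuum model of acetonitrile. Enthalpy brings a 16.6 kcal/mol barrier in enthalpy above the complex of the two partners at ωB97M-V/def2-TZVP//B3LYP-D3(BJ)/ma-def2-SVP (with p functions on hydrogen) in a conductor-like polarizable continuum model of acetonitrile. The next kind is free energy, where the step has a 16.3 kcal/mol barrier in free energy (harmonic, 1 atm) above the complex of the two partners at ωB97M-V/def2-TZVP//B3LYP-D3(BJ)/ma-def2-SVP (with p functions on hydrogen) in a conductor-like polarizable continuum model of acetonitrile.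

The treatment of low modes after Grimme gives each vibration an entropy between that of a harmonic oscillator and that of a free rotor, closer to the rotor the softer the vibration, while zero-point energy and enthalpy stay harmonic. With the low modes treated in this way, the calculation arrives at a 16.5 kcal/mol barrier in free energy (low modes after Grimme, 1 atm) above the complex of the two partners at ωB97M-V/def2-TZVP//B3LYP-D3(BJ)/ma-def2-SVP (with p functions on hydrogen) in a conductor-like polarizable continuum model of acetonitrile. The other standard state brings a 16.3 kcal/mol barrier in free energy (harmonic, 1 M) above the complex of the two partners at ωB97M-V/def2-TZVP//B3LYP-D3(BJ)/ma-def2-SVP (with p functions on hydrogen) in a conductor-like polarizable continuum model of acetonitrile and a 16.5 kcal/mol barrier in free energy (low modes after Grimme, 1 M) above the complex of the two partners at ωB97M-V/def2-TZVP//B3LYP-D3(BJ)/ma-def2-SVP (with p functions on hydrogen) in a conductor-like polarizable continuum model of acetonitrile.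

The level of theory is the second setting. Keeping the structures of the saddle point and of the minima on both sides as B3LYP-D3(BJ)/ma-def2-SVP (with p functions on hydrogen) gave them, the barrier in electronic energy above the complex of the two partners in a conductor-like polarizable continuum model of acetonitrile is 12.1 kcal/mol at B3LYP-D3(BJ)/ma-def2-SVP (with p functions on hydrogen), 17.9 kcal/mol at M06-2X/def2-TZVP, 15.2 kcal/mol at PBE0-D3(BJ)/def2-TZVP, 18.1 kcal/mol at ωB97X-D/def2-TZVP and 17.4 kcal/mol at ωB97M-V/def2-TZVP.

The medium comes last. The barrier, counted from the complex of the two partners, falls by 6.0 kcal/mol on the way from the gas phase into a conductor-like polarizable continuum model of dichloromethane, at B3LYP-D3(BJ)/ma-def2-SVP (with p functions on hydrogen), both on the geometries optimised in a conductor-like polarizable continuum model of acetonitrile, in electronic energy. Next in the series, the barrier, counted from the complex of the two partners, falls by 6.8 kcal/mol on the way from the gas phase into a conductor-like polarizable continuum model of acetonitrile, at B3LYP-D3(BJ)/ma-def2-SVP (with p functions on hydrogen), both on the geometries optimised in a conductor-like polarizable continuum model of acetonitrile, in electronic energy. Last of the three, the barrier, counted from the complex of the two partners, falls by 6.9 kcal/mol on the way from the gas phase into a conductor-like polarizable continuum model of water, at B3LYP-D3(BJ)/ma-def2-SVP (with p functions on hydrogen), both on the geometries optimised in a conductor-like polarizable continuum model of acetonitrile, in electronic energy.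

What remains is where the step leads. The path closes with a -22.2 kcal/mol reaction energy in electronic energy between the minima at the two ends of the path at B3LYP-D3(BJ)/ma-def2-SVP (with p functions on hydrogen) in a conductor-like polarizable continuum model of acetonitrile. The step ends with a -19.6 kcal/mol reaction energy in electronic energy between the minima at the two ends of the path at ωB97M-V/def2-TZVP//B3LYP-D3(BJ)/ma-def2-SVP (with p functions on hydrogen) in a conductor-like polarizable continuum model of acetonitrile. The blind forecast of -12.0 kcal/mol for the reaction energy in electronic energy between the minima at the two ends of the path at ωB97M-V/def2-TZVP//B3LYP-D3(BJ)/ma-def2-SVP (with p functions on hydrogen) in a conductor-like polarizable continuum model of acetonitrile came out 7.6 kcal/mol too high.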